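Reading `C/[N:1]=[N+:6](\C)[N-:8]C(=O)C(F)(F)F.C/[CH:4]=[CH:2]/C>>C[N:1]1[N:6](C)[N:8](C(=O)C(F)(F)F)[C@H:2](C)[C@H:4]1C` from left to right, the bonds to be made are N1-C4 and N8-C2. N1-N6 drops to a single bond and C4-C2 drops to a single bond; these are the two bonds that give way, and each of them stays in the product as a single bond.

As drawn, from left to right, this step is a 1,3-dipolar cycloaddition of an azimine to an alkene.

What does the molecule with three nitrogens bring? In `C/[N:1]=[N+:6](\C)[N-:8]C(=O)C(F)(F)F` the atoms N1, N6 and N8 form a chain. N1 carries a methyl group and is drawn doubly bonded to N6. N6 carries the second methyl group and the formal positive charge. N8 carries the formal negative charge and a trifluoroacetyl group, attached through its carbonyl carbon. N6-N8 is drawn as a single bond in the reactant and in the product. N1 and N8 are the two ends of the chain, and each end takes one new bond.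

What does the alkene bring? `C/[CH:4]=[CH:2]/C` is a chain of four carbons, drawn trans, with the double bond C4-C2 at its centre. C4 and C2 each carry one hydrogen and one methyl group.

Which carbon meets which nitrogen? C4 meets N1, the end with the methyl group, and C2 meets N8, the end with the trifluoroacetyl group.

What is new in `C[N:1]1[N:6](C)[N:8](C(=O)C(F)(F)F)[C@H:2](C)[C@H:4]1C`? A ring of five atoms, with the three nitrogens in a row and the two carbons side by side, closed by the new bonds N1-C4 and N8-C2. The molecule carries no formal charge.

Gas phase, electronic energies, barriers from the separated molecules; the geometries come from B3LYP-D3(BJ)/def2-SVP. At B3LYP/def2-SVP this step's barrier is 15.5 kcal/mol, at B3LYP-D3(BJ)/def2-SVP 3.9 kcal/mol: a move by -11.6 kcal/mol. The class's own record, 162 steps computed alike: a median move of -10.3 kcal/mol, eight of ten from -11.6 kcal/mol to -8.5 kcal/mol: this step lies at the lower edge of that span. What to allow for on a next step of this class computed alike: 1.8 kcal/mol around the barrier at B3LYP/def2-SVP with the class's median added, as in eight of ten or more of these steps. This step's own sum, 5.2 kcal/mol, misses its barrier at B3LYP-D3(BJ)/def2-SVP by 1.3 kcal/mol: within the allowance; with nothing added the two barriers lie 11.6 kcal/mol apart; this step is one of the 162 steps counted. This step's barrier is better taken from ωB97M-V/def2-TZVP, which on the same geometries gives 11.3 kcal/mol.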